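`CC(C)/[C:9](C)=[S+:2]/[O-:5].COC(=O)[CH:1]=[CH2:8]`

I begin with the ring in which the bonds change: five reacting atoms at the saddle point, C9, S2, O5, C1 and C8. Here is the step as drawn: `CC(C)/[C:9](C)=[S+:2]/[O-:5].COC(=O)[CH:1]=[CH2:8]>>COC(=O)[C@@H:1]1[O:5][S:2][C@@:9](C)(C(C)C)[CH2:8]1`.

I read the left side. C9 carries a methyl group and an isopropyl group and is double-bonded to S2. S2 bears the formal positive charge. O5, bonded to S2, bears the formal negative charge. Now the other reactant. C1 carries the ester group, C8 is a methylene end, and the two are joined by a double bond. Two bonds must form: C9-C8 and O5-C1. C9-S2 drops to a single bond. C8-C1 drops to a single bond. That settles the atoms.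

As drawn, from left to right, this step is a 1,3-dipolar cycloaddition of a sulfine (a thiocarbonyl oxide) to an alkene.

The saddle point and the minima on both sides were optimised at B3LYP-D3(BJ)/def2-SVP. Every other level is a single point on those structures. I take them by basis set, ωB97X-D/def2-SVP and then ωB97X-D/6-311+G(d,p). So I ask two things. What does each level do to the barrier? And how high is the barrier at each one?

I fix the convention now: the level is B3LYP-D3(BJ)/def2-SVP in the gas phase and the energies are given in electronic energy, unless something else is named; a barrier is counted from the separated molecules. The path computed for this step runs through the exo saddle point.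

I go to the shifts straight away. Going from B3LYP-D3(BJ)/def2-SVP to ωB97X-D/def2-SVP//B3LYP-D3(BJ)/def2-SVP, in electronic energy in the gas phase, raises the barrier, counted from the separated molecules, by 5.3 kcal/mol. I move on to the next level. Going from B3LYP-D3(BJ)/def2-SVP to ωB97X-D/6-311+G(d,p)//B3LYP-D3(BJ)/def2-SVP, in electronic energy in the gas phase, raises the barrier, counted from the separated molecules, by 8.8 kcal/mol.

Now the heights, in the same order. The calculation gives the step a barrier of 10.4 kcal/mol in electronic energy above the separated molecules at B3LYP-D3(BJ)/def2-SVP in the gas phase. For the next level I write down a barrier of 15.7 kcal/mol in electronic energy above the separated molecules at ωB97X-D/def2-SVP//B3LYP-D3(BJ)/def2-SVP in the gas phase. The last level carries a barrier of 19.2 kcal/mol in electronic energy above the separated molecules at ωB97X-D/6-311+G(d,p)//B3LYP-D3(BJ)/def2-SVP in the gas phase.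

One question remains: where do the two sides of the step lie relative to each other? I start with a reaction energy in electronic energy between the separate, relaxed molecules of the two sides at B3LYP-D3(BJ)/def2-SVP in the gas phase that comes to -34.7 kcal/mol. I note next a reaction energy in electronic energy between the separate, relaxed molecules of the two sides at ωB97X-D/def2-SVP//B3LYP-D3(BJ)/def2-SVP in the gas phase that comes to -40.5 kcal/mol. I close with a reaction energy in electronic energy between the separate, relaxed molecules of the two sides at ωB97X-D/6-311+G(d,p)//B3LYP-D3(BJ)/def2-SVP in the gas phase that comes to -33.2 kcal/mol. Outside that comparison, for steps of this kind the more reliable ωB97M-V/def2-TZVP puts the reaction energy about 7 kcal/mol higher than ωB97X-D/6-311+G(d,p) does, which would make it about -26 kcal/mol for this step. ωB97M-V/def2-TZVP also gives this step a barrier of 22.0 kcal/mol.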